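What happens to the bonds when this alkyne meets this borane?

Let us take it slowly and start at the reactant end, with the reaction as drawn: `C[C:3]#[CH:9].C1CO[BH:7]O1>>C[C:3](=[CH2:9])[B:7]1OCCO1`. As drawn, from left to right, this step is a hydroboration of an alkyne by a free monomeric borane, boron and hydrogen adding to one side over four centres. Read the left-hand side atom by atom. In the alkyne, a triple bond joins C3 and C9; C3 carries a methyl group, and C9 carries one hydrogen. The second molecule holds a five-membered ring. B7 is a member of that ring, between its two oxygen atoms, and carries H7.

Now read the right-hand side. B7 is bonded to C3, its ring is still there, the former H7 is bonded to C9, and a double bond joins C3 and C9. Notice that the methyl group stays on C3 and the one hydrogen of the alkyne stays on C9. So the list of changes can be drawn up from the structures alone: C3-B7 forms, C9-H7 forms, and B7-H7 breaks. That makes two bonds that form and one that breaks. Both new bonds end on the two carbon atoms of the triple bond, and H7 and B7 come from the one molecule.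

What the structures leave open is what the path does with these three bonds, and for that we turn to the calculation. Unless something else is named, an energy here is an electronic energy at B3LYP-D3(BJ)/def2-SVP in the gas phase and a barrier is counted from the complex of the two partners. By bond order is meant the Wiberg bond order in the IAO basis. Begin with the distance between C3 and B7, then C9 and H7, then the B7-H7 bond itself. The point at 1% of the stretch of the path in which the bonds change has an electronic energy at B3LYP-D3(BJ)/def2-SVP in the gas phase of 19.8 kcal/mol above the complex of the two partners, with 2.41 Å for C3-B7 (bond order 0.12), 2.30 Å for C9-H7 (0.00), 1.20 Å for B7-H7 (0.92). The path has a single stage.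

Where does the transition state lie? 54% of the stretch of the path in which the bonds change lies before the transition state. How high is it? The calculation gives a 37.7 kcal/mol barrier at B3LYP-D3(BJ)/def2-SVP in the gas phase, in electronic energy, above the complex of the two partners. Next to it stands a 38.8 kcal/mol barrier at ωB97M-V/def2-TZVP//B3LYP-D3(BJ)/def2-SVP in the gas phase, in electronic energy, above the complex of the two partners. And how far have the three bonds changed at that transition state, going by bond order? The three forming and breaking bonds have made 36% of their change in bond order at the transition state, on average: by that measure (under 40% early, over 60% late) it is early; where it lies on the way, in per cent of the stretch, is another measure.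

Keep your eye on the same three pairs of atoms as we go on: C3 and B7, C9 and H7, B7 and H7. The point at 96% of the stretch of the path in which the bonds change has an electronic energy at B3LYP-D3(BJ)/def2-SVP in the gas phase of 4.4 kcal/mol below the complex of the two partners, with 1.50 Å for C3-B7 (bond order 0.91), 1.11 Å for C9-H7 (0.90), 1.98 Å for B7-H7 (0.04). At 96% of that stretch the path is not yet at its end: the energy there lies 39.8 kcal/mol above the minimum at the product end of the path. For the step as drawn, the calculation finds a reaction energy of -44.2 kcal/mol at B3LYP-D3(BJ)/def2-SVP in the gas phase, in electronic energy, between the minima at the two ends of the path.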